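`N#C[C@@H]1[NH:4]C[CH2:1]1`

Two bonds change in this step: C1-H1 breaks and N4-H1 forms. The starting material is `N#C[C@@H]1[NH:4]C[CH2:1]1`, a four-membered ring holding one nitrogen and three carbons. C1 and N4 are not bonded to each other; both are bonded to the ring carbon that carries the cyano group, and both to the methylene carbon on the other side. H1 therefore has to cross the ring, and the reacting atoms close a ring of four atoms at the transition state. The drawn product, `N#C[C@@H]1[NH2+:4]C[CH-:1]1`, has a formal negative charge on C1 and a formal positive charge on N4.

What would one expect from the drawing alone? The forecaster reasoned that the cyano group, sitting on the neighbouring carbon and not on C1 itself, should be unable to spread out the new negative charge and should give only an inductive pull. With no surroundings to steady separated charges, the product should lie very high, and the transition state should carry much of that cost. The forecaster also expected the hydrogen to travel along a sharply bent, poorly aligned route between two atoms held across a small ring. From this it expected a product-like saddle point, with the link from hydrogen to carbon strongly stretched, the link from hydrogen to nitrogen close to made and further along of the two, and a very large barrier.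

Now the geometry, from B3LYP-D3(BJ)/def2-SVP in the gas phase. The saddle point shows N4-H1 at 1.19 Å and C1-H1 at 1.66 Å at the transition state. For reference, the starting ring has C1-H1 measuring 1.10 Å at the reactant end of the path, and the finished ammonium centre has N4-H1 measuring 1.02 Å at the product end of the path. On the new bond, the blind forecast of 1.25 Å for N4-H1 at the transition state came out 0.06 Å too long, which counts as a hit. On the old bond, the forecast of 1.50 Å for C1-H1 came out 0.16 Å too short.

How do the two changes relate in time? The calculation finds that along the path C1-H1 and N4-H1 change together, and the path runs in one stage. By bond order, N4-H1 has come 63% of the way from its reactant to its product Wiberg bond order at the transition state, while C1-H1 has come 69% of the way from its reactant to its product Wiberg bond order. On the question of sequence, the blind forecast that N4-H1 would be further along than C1-H1 at the transition state has the numbers leaning against it: the bond orders put C1-H1 ahead, though the lead is not large enough on every measure for a firm call.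

Does charge build up on the carbon on the way? This level gives an IAO charge of -0.24 e on C1 at the reactant end of the path and an IAO charge of -0.46 e on C1 at the transition state.

What remains is the cost. At this level the step has a barrier of 79.9 kcal/mol in electronic energy above the minimum at the reactant end of the path, and it ends at a reaction energy of 69.7 kcal/mol in electronic energy. On the climb, the forecast of 78.0 kcal/mol for the barrier in electronic energy came out 1.9 kcal/mol too low, which counts as a hit.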